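`[CH:4]#[N+:5][CH2-:8].c1ccc(CC[C:3]#[CH:6])cc1>>c1ccc(CC[C:3]2=[CH:6][CH2:8][N:5]=[CH:4]2)cc1`

`[CH:4]#[N+:5][CH2-:8].CC(C)(C)OC[C:3]#[CH:6]>>CC(C)(C)OC[C:3]1=[CH:6][CH2:8][N:5]=[CH:4]1`

The two reactions drawn here belong to one class: read from left to right, each is a 1,3-dipolar cycloaddition of a nitrile ylide to an alkyne.

Both reactions start from the same nitrile ylide and from a terminal alkyne, and the benzyl member and the tert-butoxy member use the same reacting atoms. The ylide is a three-atom chain: C4 carries one hydrogen and is triply bonded to N5, which bears a formal positive charge, and N5 is singly bonded to C8, a methylene carbon with a formal negative charge. In the alkyne, C6 carries one hydrogen and is triply bonded to C3, and C3 carries a methylene carbon. Two bonds form, C4-C3 and C8-C6; no bond breaks as drawn. C3-C6 is drawn as a triple bond in the alkyne and as a double bond in the product; C4-N5 likewise goes from a triple bond in the ylide to a double bond in the product. The one changed group is attached to the methylene carbon on C3, and it stands one atom away from that reacting atom. In the benzyl member this group is benzyl, a second methylene carrying a phenyl ring; in the tert-butoxy member it is tert-butoxy, joined through its oxygen atom. Each product is a five-membered ring holding one nitrogen atom and two double bonds. In each product C3 is a ring atom and still carries the side chain.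

The barriers are given in electronic energy, in the gas phase; a gap is called only where it is larger than 1.0 kcal/mol; one set of geometries, from B3LYP-D3(BJ)/def2-SVP, serves both levels; for either member a barrier is the height above the separated molecules. At B3LYP-D3(BJ)/def2-SVP one finds a barrier of 5.4 kcal/mol for the benzyl member and of 4.9 kcal/mol for the tert-butoxy member; the gap, 0.5 kcal/mol, is too close to call. The benzyl member comes to a barrier of 7.3 kcal/mol at B3LYP-D3(BJ)/def2-TZVP, the tert-butoxy member to one of 6.2 kcal/mol; the gap is 1.1 kcal/mol, and the lower barrier is the tert-butoxy member's. The change from B3LYP-D3(BJ)/def2-SVP to B3LYP-D3(BJ)/def2-TZVP moves the benzyl member's barrier by +1.9 kcal/mol and the tert-butoxy member's by +1.3 kcal/mol; the gap between the two, counted as the tert-butoxy member's barrier less the benzyl member's, changes from -0.5 kcal/mol to -1.1 kcal/mol, by 0.6 kcal/mol. For the 136 pairs counted in this class, which 153 reactions make up, the same change of level moves a barrier by 1.6 kcal/mol in the median and a pair's gap by 0.3 kcal/mol, sizes without sign; eight of ten gaps move by 0.6 kcal/mol or less; where the gap is called at B3LYP-D3(BJ)/def2-SVP, in 99 pairs, the order holds at B3LYP-D3(BJ)/def2-TZVP in 87, turns in none and is too close to call in 12; this pair is among those counted. For a further pair of this class, the gap at B3LYP-D3(BJ)/def2-TZVP is estimated as the gap at B3LYP-D3(BJ)/def2-SVP, plus or minus 0.6 kcal/mol in eight cases of ten; a single barrier is another matter: its median move, 1.6 kcal/mol, is at least twice the gap's, 0.3 kcal/mol; how true either level is lies outside these numbers. The gap of this pair moves by 0.6 kcal/mol, which lies within the 0.6 kcal/mol that covers eight cases of ten; at B3LYP-D3(BJ)/def2-SVP the two are too close to call; at B3LYP-D3(BJ)/def2-TZVP the tert-butoxy member has the lower barrier.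

How often such an estimate holds was counted on some computed cases of the class; for further cases it may hold less often.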